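Let us begin with what the forecaster could see: the structures, the bonds that change, the level, the medium and the question asked. It saw no number from the calculation. On the board we have `Clc1cccc(N2[CH2:6][CH:8]=[CH:1][CH2:5]2)c1>>Clc1cccc(-n2[cH:6][cH:8][cH:1][cH:5]2)c1.[H][H]`.

The step drawn here, read from left to right, is a loss of dihydrogen from a five-membered ring (a 1,4-elimination across the ring).

Let us read the drawing from the left. The ring has five members: the nitrogen, C6, C8, C1 and C5. C8 and C1 share the drawn double bond, while C6 and C5 both sit next to the nitrogen. H6 stands on C6 and H5 stands on C5. The nitrogen also carries a phenyl ring with a chlorine in the meta position, well away from the atoms we have labelled. On the right, the ring has lost H6 and H5, and those two atoms leave as one molecule. So two bonds must break, H6-C6 and C5-H5, and one must form, H6-H5. In the drawing, C6-C8 and C1-C5 gain double-bond character, while C8-C1 drops to a single bond.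

Now we follow the forecaster's reasoning. The forecaster reasoned that two strong bonds to carbon had to be partly broken before the new bond and the new ring pi system paid anything back. It reasoned that the aryl group on nitrogen and the meta chlorine should hardly move the barrier. It guessed one value for the barrier from that. The forecaster expected a symmetric transition state because the two departing hydrogens sat on equivalent ring positions. It expected both bonds to carbon to be stretched to roughly the same degree, and it guessed one length for C5-H5. The forecaster thought H6-H5 would be partly made yet still long compared with the free molecule. It guessed one length for that bond too. The forecaster concluded that the transition state would be central, roughly midway between reactant and products.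

Now we turn to the calculation. The setting, unless another is named: electronic energy, ωB97M-V/def2-TZVP//B3LYP-D3(BJ)/def2-SVP, the gas phase, with a barrier measured from the minimum at the reactant end of the path. How high is the pass? Crossing this saddle point costs a 56.0 kcal/mol barrier above the minimum at the reactant end of the path, in electronic energy at ωB97M-V/def2-TZVP//B3LYP-D3(BJ)/def2-SVP in the gas phase.

The blind forecast of 50.0 kcal/mol for the barrier in electronic energy above the minimum at the reactant end of the path at ωB97M-V/def2-TZVP//B3LYP-D3(BJ)/def2-SVP in the gas phase turned out 6.0 kcal/mol too low.

Next to it on the board goes a reaction energy that comes to 10.5 kcal/mol between the minima at the two ends of the path, in electronic energy at ωB97M-V/def2-TZVP//B3LYP-D3(BJ)/def2-SVP in the gas phase.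

What sort of saddle point do we have? The structure carries a single imaginary frequency of 1678i cm-1, and the path runs in one stage. Of the stretching of the three forming and breaking bonds in the imaginary mode, H6-H5 makes up 58%. Of the stretching of the three forming and breaking bonds in the imaginary mode, H6-C6 makes up 21%. Of the stretching of the three forming and breaking bonds in the imaginary mode, C5-H5 makes up 21%.

We take the geometry one bond at a time, starting on the C5 side of the ring. The reactant has C5-H5 at 1.11 Å at the reactant end of the path, and the optimised saddle point has C5-H5 at 1.49 Å at the transition state.

The forecast of 1.48 Å for C5-H5 turned out 0.01 Å too short, which counts as a hit.

Across the ring, the reactant has H6-C6 at 1.11 Å at the reactant end of the path, and the saddle point has H6-C6 at 1.50 Å at the transition state. H6-C6 at the transition state, 1.50 Å, and C5-H5, 1.49 Å, are about the same. Then we look at the bond between the two departing atoms. The free molecule at the far end has H6-H5 at 0.76 Å at the product end of the path, and the saddle point has H6-H5 at 1.11 Å at the transition state.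

The forecast of 1.02 Å for H6-H5 turned out 0.09 Å too short, which counts as a hit.

Let us move from distances to electrons. Charges are IAO charges and bond orders are Wiberg bond orders in the IAO basis, at B3LYP-D3(BJ)/def2-SVP. We write the charges in pairs, one atom at a time. For the first departing atom, we have a charge of 0.13 e on H6 at the reactant end of the path, and then a charge of -0.01 e on H6 at the transition state. Its partner shows a charge of 0.12 e on H5 at the reactant end of the path, and then a charge of -0.01 e on H5 at the transition state. The carbon that holds H6 has a charge of -0.14 e on C6 at the reactant end of the path, and then a charge of -0.09 e on C6 at the transition state. Its counterpart across the ring has a charge of -0.13 e on C5 at the reactant end of the path, and then a charge of -0.08 e on C5 at the transition state.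

What do the bonds themselves look like at the saddle point? For the three bonds drawn as forming or breaking, we note H6-H5 with a bond order of 0.39, H6-C6 with a bond order of 0.48 and C5-H5 with a bond order of 0.49. The bond order of H6-C6 at the transition state, 0.48, and that of C5-H5, 0.49, are about the same. Around the ring carbons, we note C6-C8 with a bond order of 1.22 at the transition state, C1-C5 with a bond order of 1.22 and C8-C1 with a bond order of 1.66. Along the path H6-C6 and C5-H5 change together, and along the path H6-C6 and H6-H5 change together.

How far has each bond come? H6-H5 stands at 40% of its change in bond order at the transition state. H6-C6 stands at 48% of its change in bond order, and C5-H5 stands at 47% of its change in bond order. At the transition state, H6-C6 and C5-H5 are about equally far along. On average the three forming and breaking bonds stand at 45% of their change in bond order at the transition state.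

The blind forecast that the transition state would be central holds: this is a central transition state.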